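The propanoyl member: `CCC(=O)[CH2:4][c:2]1[n:9][o:5][c:6](=O)[o:1]1>>CCC(=O)[CH2:4][N:9]=[C:2]=[O:1].O=[C:6]=[O:5]`. The ethoxycarbonyl member: `CCOC(=O)[CH2:4][c:2]1[n:9][o:5][c:6](=O)[o:1]1>>CCOC(=O)[CH2:4][N:9]=[C:2]=[O:1].O=[C:6]=[O:5]`. As drawn, from left to right, either reaction is a loss of carbon dioxide from a dioxazolone to an isocyanate (the Lossen type).

What stays the same in both: the five-membered dioxazolone ring and every bond that changes around it. The ring runs C2, N9, O5, C6, O1 and back to C2, C6 carries an exocyclic carbonyl oxygen, and the methylene carbon C4 is attached to C2. One bond forms, C4-N9. Three break: C4-C2, N9-O5 and C6-O1. C2-O1 rises to a double bond, and O5-C6 rises to a double bond as well. Each reaction gives two products: an isocyanate, with C4 on N9, C2 as the central carbon and O1 as the terminal oxygen, and carbon dioxide, built from C6, O5 and the exocyclic oxygen.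

The one change is the group on C4. In the propanoyl member it is a propanoyl group, a ketone carbonyl bearing an ethyl chain. In the ethoxycarbonyl member it is an ethoxycarbonyl group, an ester carbonyl bearing an ethoxy oxygen. Its carbonyl carbon is bonded straight to C4, and C4 is a reacting atom, with one bond made and one broken there. The group itself takes part in none of the drawn bond changes and stays intact in the isocyanate.

The geometries come from the gas phase for both media; electronic energy and the level B3LYP-D3(BJ)/def2-SVP hold for every barrier here; two barriers that lie 1.0 kcal/mol or less apart count as too close to call; the two barriers have one kind of zero: the reactant at its lowest located minimum. In the gas phase one finds a barrier of 37.8 kcal/mol for the propanoyl member and of 39.5 kcal/mol for the ethoxycarbonyl member, a gap of 1.7 kcal/mol with the propanoyl member as the lower. In a conductor-like polarizable continuum model of acetonitrile the calculation gives 40.4 kcal/mol for the propanoyl member and 40.4 kcal/mol for the ethoxycarbonyl member, alike to the tenth and so too close to call. With the change of medium the propanoyl member's barrier moves by +2.6 kcal/mol and the ethoxycarbonyl member's by +0.9 kcal/mol; with its sign, as the ethoxycarbonyl member's barrier less the propanoyl member's, the gap reads +1.7 kcal/mol and then 0.0 kcal/mol: a move of 1.7 kcal/mol. For the 269 pairs counted in this class, which 190 reactions make up, 0.7 kcal/mol is the median size of a barrier's move and 0.4 kcal/mol that of a gap's; eight of ten gaps move by 0.9 kcal/mol or less; of the 63 pairs whose gap is called in the gas phase, the order is kept in the conductor-like model of acetonitrile by 51, turned round by none and too close to call for 12; this pair is among those counted. With a further pair of the class in view, the gap in the conductor-like model of acetonitrile is usually found within 0.9 kcal/mol of the gap in the gas phase; against a gap's 0.4 kcal/mol, a barrier's own median move is 0.7 kcal/mol: more, but not twice as much; these numbers are on the change of medium alone, not on how true the continuum model is. Worked on this pair: a move of 1.7 kcal/mol, beyond the 0.9 kcal/mol that eight of ten keep; the pair's order, called in the gas phase, comes too close to call in the conductor-like model of acetonitrile.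

How often such an estimate holds was counted on some computed cases of the class; for further cases it may hold less often.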